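`O=[C:4]=[C:6](Cl)Cl.N#CC[C:1]#[CH:5]`

Groups on the reacting atoms, for my own reference. C6 carries two chlorines and is double-bonded to C4. C4 is double-bonded to oxygen as well, which places it between C6 and the oxygen in a chain of two double bonds. On the other partner, C5 carries a hydrogen and is the terminal carbon of the triple bond. C1 is the inner carbon of that triple bond, and it carries a methylene group, which in turn carries the cyano group. The cyano group is drawn alike on both sides.

Written out, the step is `O=[C:4]=[C:6](Cl)Cl.N#CC[C:1]#[CH:5]>>N#CC[C:1]1=[CH:5][C:4](=O)[C:6]1(Cl)Cl`. The step drawn here, read from left to right, is a [2+2] cycloaddition of a ketene with an alkyne to a cyclobutenone.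

Reading the two sides against each other: C6-C1 forms and C4-C5 forms, and these are the two new bonds. C6-C4 drops to a single bond. C5-C1 is drawn triple on the left and double on the right. C5 keeps its hydrogen, both chlorines stay on C6, and the methylene group stays on C1. C4 ends up bonded to C5, to C6 and to its oxygen. The drawn product holds a four-membered ring, with a ketone in it and one ring double bond.

Now the ground rules for the numbers: unless something else is named, an energy here is an electronic energy at B3LYP-D3(BJ)/def2-SVP in the gas phase and a barrier is counted from the complex of the two partners. For anything on how far a bond has come, the bond orders are of Wiberg's kind, in the IAO basis.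

How high is the barrier? The climb comes out as a 19.3 kcal/mol barrier at B3LYP-D3(BJ)/def2-SVP in the gas phase, in electronic energy, above the complex of the two partners, alongside a 23.9 kcal/mol barrier at ωB97M-V/def2-TZVP//B3LYP-D3(BJ)/def2-SVP in the gas phase, in electronic energy, above the complex of the two partners.

Where does the transition state lie? Early or late is judged here by the bond orders: on average the two forming bonds have come 30% of their way at the transition state (early under 40%, late over 60%), which makes it early; the place on the way, in per cent of the stretch, is a second measure. For that second measure, 19% of the stretch of the path in which the bonds change lies before the transition state.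

Next, look at C4 and C5, and at C6 and C1: at 25% of the stretch of the path in which the bonds change, the electronic energy at B3LYP-D3(BJ)/def2-SVP in the gas phase is 18.9 kcal/mol above the complex of the two partners, with C6-C1 at 2.81 Å (bond order 0.19), C4-C5 at 1.64 Å (0.68).

Do the two new bonds change together or one after the other? Along the path C6-C1 lags behind C4-C5. Along the path the bonds change in one stage.

Where is each of them half changed? C4-C5 is half changed at 19% of the stretch of the path in which the bonds change, and C6-C1 is half changed at 66% of that stretch.

Now C6 and C1 are the atoms to watch, with C4 and C5 beside them: at 75% of the stretch of the path in which the bonds change, the electronic energy at B3LYP-D3(BJ)/def2-SVP in the gas phase is 7.1 kcal/mol above the complex of the two partners, with C6-C1 at 2.14 Å (bond order 0.61), C4-C5 at 1.51 Å (0.93).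

The point at 75% of that stretch is not the path's end: its energy stands 61.1 kcal/mol above the minimum at the product end of the path. The calculation gives a reaction energy of -54.0 kcal/mol at B3LYP-D3(BJ)/def2-SVP in the gas phase, in electronic energy, between the minima at the two ends of the path.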